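The forecaster could see the structures, the bonds that change, the level and the medium; it could see no computed energy, length or charge. The step as drawn is `[CH2:6]=[NH+:2][CH2-:9].CN(C)[CH:1]=[CH2:4]>>CN(C)[C@H:1]1[CH2:9][NH:2][CH2:6][CH2:4]1`. As drawn, from left to right, this step is a 1,3-dipolar cycloaddition of an azomethine ylide to an alkene. Partner A is `[CH2:6]=[NH+:2][CH2-:9]`, which bears N2, C6 and C9, and partner B is `[CH2:4]=[CH:1]N(C)C`, which bears C1 and C4. In partner A, N2 stands between the two carbon ends C6 and C9, and the formal charges sit on N2 and C9. Partner B carries the dimethylamino group on C1, while C4 is a bare methylene end. Two bonds form, C6-C4 and C9-C1, and a ring of five atoms closes, running through C1, C9, N2, C6 and C4. C6-N2 and C4-C1 drop to single bonds.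

The forecaster judged partner A to be unstabilized and highly reactive. It reasoned that the dimethylamino group would make partner B electron-rich and raise its unoccupied orbital. The filled orbital of partner A should also be high, so the main orbital interaction should be weakened. The barrier above the complex should then be noticeably higher than for a plain alkene. Reactive partners should still keep that barrier within bounds. The forecaster expected unequal forming bonds. It reasoned that the dimethylamino group on C1 would obstruct the approach of C9, so C9-C1 should be the longer bond at the transition state. C4 should be the nucleophilic end of partner B, and C6-C4 should be the shorter bond. The forecaster concluded that the transition state would be early, with both forming bonds still long.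

Now to the computed path. In the calculation, the path runs in one stage. This path passes through an exo transition state, where the reacting atoms form a ring of five atoms. The optimised saddle point has a C6-C4 distance of 2.27 Å at the transition state, and the forecast of 2.22 Å for C6-C4 was 0.05 Å too short, which counts as a hit. At the other end of partner A, the same structure has a C9-C1 distance of 2.53 Å. The forecast of 2.40 Å for C9-C1 was 0.13 Å too short, which counts as a hit. For scale, the path ends with a C6-C4 distance of 1.56 Å at the product end of the path and a C9-C1 distance of 1.55 Å.

Lengths alone leave the electronic state of these bonds open. By bond order is meant the Wiberg bond order in the IAO basis, by charge the IAO charge, at B3LYP-D3(BJ)/def2-SVP. The two new bonds appear as C6-C4 with a bond order of 0.34 at the transition state and C9-C1 with a bond order of 0.27. Of the bonds already present in the partners, the same structure has C6-N2 with a bond order of 1.31, C4-C1 with a bond order of 1.54 and N2-C9 with a bond order of 1.31. How far have the new bonds come? C6-C4 has covered 34% of the way to its product bond order, and C9-C1 has covered 26% of the way to its product bond order. On average the two forming bonds stand at 30% of their change in bond order. The blind forecast that the transition state would be early holds: this is an early transition state.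

Charge is the next question. Between the two molecules, partner A has given up 0.05 e of charge at the transition state, and partner B has taken up 0.05 e of charge at the transition state. Along the path, the calculation links C6 with a charge of -0.37 e at the reactant end of the path with C6 with a charge of -0.26 e at the transition state. On the other side of that new bond, it links C4 with a charge of -0.39 e at the reactant end of the path with C4 with a charge of -0.35 e at the transition state.

The energies come last. The level is M06-2X/def2-TZVP//B3LYP-D3(BJ)/def2-SVP in the gas phase, the energies are given in electronic energy and a barrier is counted from the complex of the two partners, unless something else is named. Deforming the partners to their saddle-point shapes has its price: the electronic distortion energy of partner A at B3LYP-D3(BJ)/def2-SVP in the gas phase, 8.8 kcal/mol, is larger than that of partner B, 5.3 kcal/mol. Against this price stands an electronic interaction energy of -10.5 kcal/mol between the two distorted partners at the transition state at B3LYP-D3(BJ)/def2-SVP in the gas phase. The 8.8 kcal/mol of electronic energy to distort partner A, the 5.3 kcal/mol of electronic energy to distort partner B and the electronic interaction energy of -10.5 kcal/mol between them add up to the barrier of 3.6 kcal/mol in electronic energy above the separated molecules at B3LYP-D3(BJ)/def2-SVP in the gas phase. Over the whole step, the calculation arrives at a -60.6 kcal/mol reaction energy between the minima at the two ends of the path, in electronic energy at M06-2X/def2-TZVP//B3LYP-D3(BJ)/def2-SVP in the gas phase. The height that the pair must clear from its complex is a barrier of 9.1 kcal/mol above the complex of the two partners, in electronic energy at M06-2X/def2-TZVP//B3LYP-D3(BJ)/def2-SVP in the gas phase. The blind forecast of 13.0 kcal/mol for the barrier in electronic energy above the complex of the two partners at M06-2X/def2-TZVP//B3LYP-D3(BJ)/def2-SVP in the gas phase was 3.9 kcal/mol too high.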